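`O=[c:8]1[o:5][c:1](-c2c(F)c(F)c(F)c(F)c2F)[n:4][n:9]1C1CC1`

Two bonds have to break, C1-O5 and N9-C8, and no new bond is drawn between atoms that were apart. The step as drawn is `O=[c:8]1[o:5][c:1](-c2c(F)c(F)c(F)c(F)c2F)[n:4][n:9]1C1CC1>>O=[C:8]=[O:5].Fc1c(F)c(F)c([C:1]#[N+:4][N-:9]C2CC2)c(F)c1F`. As drawn, from left to right, this step is a loss of carbon dioxide from a 1,3,4-oxadiazol-2(3H)-one to a nitrile imine.

The reactant is a five-membered ring that holds two carbons, two nitrogens and one oxygen. Going round it, C8 is bonded to O5, O5 to C1, C1 to N4, N4 to N9 and N9 back to C8. C8 also carries a carbonyl oxygen outside the ring, C1 carries the pentafluorophenyl group, and N9 carries the cyclopropyl group. Cutting C1-O5 and N9-C8 splits the ring into two fragments. C8 and O5 are neighbours in the ring, and they leave as a unit: with the carbonyl oxygen they make a molecule of three atoms, in which C8-O5 rises to a double bond. The other fragment keeps the chain C1, N4, N9, with the aryl ring still on C1 and the cyclopropyl group still on N9. As drawn, it has a triple bond between C1 and N4, a positive formal charge on N4 and a negative formal charge on N9. N4 bears no substituent in either drawing. The drawing leaves open how the breaking of the two bonds is timed and how high the path climbs.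

What follows is electronic energy at B3LYP-D3(BJ)/def2-SVP in the gas phase, with each barrier counted from the minimum at the reactant end of the path, wherever nothing else is named. The bond orders are of Wiberg's kind, in the IAO basis. What do C1-O5 and N9-C8 look like on the climb? 51% of the way along the stretch of the path in which the bonds change, the electronic energy at B3LYP-D3(BJ)/def2-SVP in the gas phase lies 52.6 kcal/mol above the minimum at the reactant end of the path; C1-O5 measures 2.34 Å (bond order 0.17), N9-C8 measures 1.68 Å (0.61).

Do the two bonds change together or one after the other? Along the path C1-O5 changes before N9-C8. C1-O5 reaches half of its change at 28% of the stretch of the path in which the bonds change, and N9-C8 reaches half of its change at 53% of that stretch. The path has a single stage.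

Where does the transition state lie? The transition state is reached at 55% of the stretch of the path in which the bonds change.

How high does the path climb there? The calculation arrives at a 52.8 kcal/mol barrier in electronic energy above the minimum at the reactant end of the path at B3LYP-D3(BJ)/def2-SVP in the gas phase. Beside it stands a 59.7 kcal/mol barrier in electronic energy above the minimum at the reactant end of the path at ωB97M-V/def2-TZVP//B3LYP-D3(BJ)/def2-SVP in the gas phase.

How far have the two breaking bonds come at that point? The two breaking bonds have made 70% of their change in bond order at the transition state, on average: by that measure (under 40% early, over 60% late) it is late; where it lies on the way, in per cent of the stretch, is another measure. Which of C1-O5 and N9-C8 has come further? C1-O5 is further along than N9-C8 at the transition state.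

What remains of C1-O5 and N9-C8 beyond the saddle point? 97% of the way along the stretch of the path in which the bonds change, the electronic energy at B3LYP-D3(BJ)/def2-SVP in the gas phase lies 45.6 kcal/mol above the minimum at the reactant end of the path; C1-O5 measures 2.82 Å (bond order 0.01), N9-C8 measures 2.24 Å (0.12). At 97% of that stretch the path is not yet at its end: the energy there lies 10.8 kcal/mol above the minimum at the product end of the path. The calculation gives a reaction energy of 34.8 kcal/mol in electronic energy between the minima at the two ends of the path at B3LYP-D3(BJ)/def2-SVP in the gas phase.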